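`C/[N:7]=[N+:5](/[NH-:3])[C:8](C)=O`

Two bonds carry this rearrangement: N3-C8 forms and C8-N5 breaks. The starting material is `C/[N:7]=[N+:5](/[NH-:3])[C:8](C)=O`. Its central nitrogen N5 is drawn with a positive charge and holds three partners: the double bond to N7, the negatively charged N3 with its one hydrogen, and the acetyl carbon C8. The product is `C/[N:7]=[N:5]/[NH:3][C:8](C)=O`, where the acetyl group stands on N3 and both formal charges are gone. The acetyl carbon therefore moves from one nitrogen to its direct neighbour. N3, N5 and C8 are the reacting atoms, and at the transition state they form a ring of three atoms.

What is open for a chemist who wants to picture this shift? Where on the path does the transition state lie? Does C8 let go of N5 and only then bind to N3, or do both bonds change at once? How high is the barrier, and where does the energy stand when the acetyl group has arrived?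

Two conventions come ahead of the numbers. For everything below, by bond order is meant the Wiberg bond order in the IAO basis. As for the energies, the level is B3LYP-D3(BJ)/def2-SVP in the gas phase and the energies are given in electronic energy, unless something else is named; a barrier is counted from the minimum at the reactant end of the path.

I start at the reactant end and watch the two distances from C8, one to each nitrogen. On the question of location, the transition state comes at 24% of the stretch of the path in which the bonds change. The top of the path stands at a barrier in electronic energy above the minimum at the reactant end of the path at B3LYP-D3(BJ)/def2-SVP in the gas phase that comes to 20.6 kcal/mol. A second energy evaluation on the same geometries yields a barrier in electronic energy above the minimum at the reactant end of the path at ωB97M-V/def2-TZVP//B3LYP-D3(BJ)/def2-SVP in the gas phase that comes to 20.1 kcal/mol.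

Next comes the question of sequence, which matters for how one draws the arrows. In the calculation, along the path C8-N5 and N3-C8 change together.

Beyond the top, the thing to look at is how the acetyl carbon is shared between its old and its new nitrogen. The middle of the stretch is a good place to stop and check both contacts: at 50% of the stretch of the path in which the bonds change the electronic energy at B3LYP-D3(BJ)/def2-SVP in the gas phase is 1.8 kcal/mol below the minimum at the reactant end of the path, with N3-C8 at 1.50 Å (bond order 0.88), C8-N5 at 2.01 Å (0.09).

What remains is the end of the journey. There the points of interest are the length of the new amide linkage at N3, the distance that C8 keeps from N5, and the energy of the molecule against its starting point. The computed path closes like this: at 99% of that stretch the energy is -22.6 kcal/mol, with N3-C8 at 1.43 Å (bond order 1.01), C8-N5 at 2.27 Å (0.01).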